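In `[H]/N=[C:6]([C:9](N)=O)/[C:2](C)=[C:3](\C)N>>C[C:2](=[C:6]=N)[C:3](C)(N)[C:9](N)=O`, a primary carboxamide group, with C9 as its carbonyl carbon, sits on C6, and C6 also bears a double bond to an imine nitrogen that carries one hydrogen. The neighbouring atom C2 bears a methyl group, and C3 bears a methyl group and an amino group. This step is classed by the bonds that change in it: a carbon-carbon bond forms, a carbon-carbon bond breaks, a carbon-carbon single bond becomes a double bond and a carbon-carbon double bond becomes a single bond; the other members are steps that start from one molecule, taken from two public data sets and computed anew, that share this pattern. In the steps of one class the same bonds change and the same ones share an atom; the members have at most 10 non-hydrogen atoms. The reactant is an acyclic molecule of ten non-hydrogen atoms: six carbon atoms, three nitrogen atoms and one oxygen atom. C2 and C3 share a carbon-carbon double bond, and a single bond joins C2 to C6, so the two double bonds of the chain stand on adjacent carbons. The amino group on C3 places the nitrogen directly on that carbon-carbon double bond, which makes this end of the molecule an enamine. In the reactant, C6 has three neighbours: the imine nitrogen, C9 and C2. C3 also has three: the amino nitrogen, its methyl carbon and C2. C6 and C3 are both bonded to C2, and C9 changes its partner between them. The C9-C6 bond breaks and the new C9-C3 bond forms. C6-C2 rises to a double bond, and C2-C3 drops to a single bond. At the saddle point, the reacting atoms C9, C6, C2 and C3 form a ring of four atoms. The product is an isomer of the reactant and a ketenimine: C6 now bears double bonds to C2 and to the nitrogen, and C3 is a quaternary carbon that bears the carboxamide group. B3LYP-D3(BJ)/def2-SVP, gas phase, for energies, geometries and harmonic frequencies alike; in this class one molecule passes through the saddle point, and both barriers count from the minimum at the reactant end of the path. The energy that vibrations keep at absolute zero, the zero-point energy, differs between starting point and saddle point: that difference is added to the electronic barrier. This step's barrier goes from 70.0 kcal/mol in electronic energy to 67.0 kcal/mol with zero-point energy: by -3.0 kcal/mol. Over 812 counted steps of the class: a median correction of -2.6 kcal/mol, -3.5 kcal/mol to -1.4 kcal/mol for four in five; this step's correction lies inside that range. The rule to carry over: electronic barrier less 2.6 kcal/mol gives the barrier with zero-point energy, within 1.2 kcal/mol for at least four in five counted steps. Here: 67.4 kcal/mol with the median correction, 67.0 kcal/mol by the calculation: 0.4 kcal/mol apart, inside the margin.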